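Bonds to track in `O=[S:4]1(=O)[CH2:8][CH:2]=[CH:9][C@H:6]1c1ccccc1F>>O=[S:4]=O.Fc1ccccc1/[CH:6]=[CH:9]\[CH:2]=[CH2:8]`: C8-S4 and C6-S4 break, C8-C2 and C9-C6 each rise to a double bond, and C2-C9 drops to a single bond. Nothing forms between atoms that were unbonded on the left, which makes this a step of ring opening and loss of a fragment.

Left side, atom by atom. The ring has five members: S4, C8, C2, C9 and C6. S4 carries two oxygens, each drawn with a double bond, and its other two bonds go to the ring carbons C8 and C6. C8 is a methylene. C6 carries one hydrogen and the fluorophenyl group, with the fluorine on the aryl carbon next to the point of attachment, and C6 is a stereocentre as drawn. C2 and C9 are the two alkene carbons of the ring.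

Right side, two molecules. S4 leaves with both its oxygens as neutral sulfur dioxide. The four carbons stay joined as an open chain in the order C8, C2, C9, C6, with C8 as the methylene end and the aryl group on the other end. No hydrogen changes place: C8 keeps two, and C2, C9 and C6 keep one each.

The carbon chain swaps its pattern of bonds. The middle bond C2-C9 is double on the left and single on the right, and the outer bonds C8-C2 and C9-C6 are single on the left and double on the right. C6 is no longer a stereocentre on the right, and the C9-C6 double bond is drawn with the aryl group and C2 on the same side. Both carbon-sulfur bonds break in the same step, and that step has one saddle point between the ring and the two separate molecules.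

Each number in a solvent rests on single points at the gas-phase geometries, in electronic energy at B3LYP-D3(BJ)/def2-SVP, and is set against the gas phase; the barrier is counted from the minimum at the reactant end of the path; up to 0.5 kcal/mol counts as about the same. For this saddle point the calculation finds a barrier of 18.2 kcal/mol in the gas phase. In the conductor-like model acetonitrile raises the barrier by 1.9 kcal/mol and toluene raises it by 1.1 kcal/mol. In SMD acetonitrile raises the barrier by 1.8 kcal/mol and toluene raises it by 0.8 kcal/mol. For each solvent the two continuum models, the conductor-like one and SMD, give barriers within 0.5 kcal/mol of each other. Charges are IAO charges. The labelled atoms are the sulfur S4 and the ring carbons C8, C2, C9 and C6: C8-S4 and C6-S4 break, C8-C2 and C9-C6 each rise to a double bond, and C2-C9 drops to a single bond. At the transition state the labelled atoms bear 0.63 e less charge, signs aside, than at the reactant end of the path. In every 100 steps computed alike whose labelled atoms bear over 0.10 e less charge, signs aside, at the transition state, acetonitrile in the conductor-like model lowers the barrier in 31, raises it in 33 and leaves it about the same in 36: this step belongs to the 33 with the higher barrier; in SMD acetonitrile raises this step's barrier. B3LYP-D3(BJ)/def2-SVP puts this step's gas-phase barrier too low: on the same geometries ωB97M-V/def2-TZVP gives 33.4 kcal/mol.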